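We begin with the ring of five atoms in which the bonds change. The reaction on the board is `FC(F)(F)[C:2]#[N+:6][O-:3].C[N:7]=[CH2:5]>>C[N:7]1[C:2](C(F)(F)F)=[N:6][O:3][CH2:5]1`. One partner brings the chain C2, N6, O3, with the trifluoromethyl group on C2, a formal positive charge on N6 and a formal negative charge on O3. The other partner brings C5 and N7, a methylene end joined by a double bond to a nitrogen that carries a methyl group. Reading across the arrow, two bonds form, C2-N7 and O3-C5, and the five atoms close into a ring. N7-C5 drops to a single bond. C2-N6 is drawn triple on the left and double on the right. The step drawn here, read from left to right, is a 1,3-dipolar cycloaddition of a nitrile oxide to an imine.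

How high is the saddle point between these two molecules? And when we say the barrier, which of the numbers for that one saddle point do we mean? Before we write anything on the board, we fix our convention: energies are given in electronic energy at ωB97M-V/def2-TZVP//B3LYP-D3(BJ)/def2-SVP in the gas phase and a barrier is counted from the separated molecules, unless something else is named. On that footing, the calculation gives a barrier of 8.7 kcal/mol above the separated molecules, in electronic energy at ωB97M-V/def2-TZVP//B3LYP-D3(BJ)/def2-SVP in the gas phase.

Now we keep the saddle point and change the kind of energy, one term at a time. Zero-point energy comes into the account, and we write down a barrier of 9.5 kcal/mol above the separated molecules, in electronic energy with zero-point energy at ωB97M-V/def2-TZVP//B3LYP-D3(BJ)/def2-SVP in the gas phase. The barrier, counted from the separated molecules, moves by 0.8 kcal/mol when electronic energy with zero-point energy takes the place of electronic energy at B3LYP-D3(BJ)/def2-SVP in the gas phase: the two values count as about the same. Enthalpy is next on the board, with a barrier of 9.1 kcal/mol above the separated molecules, in enthalpy at ωB97M-V/def2-TZVP//B3LYP-D3(BJ)/def2-SVP in the gas phase. The barrier, counted from the separated molecules, moves by 0.4 kcal/mol when enthalpy takes the place of electronic energy at B3LYP-D3(BJ)/def2-SVP in the gas phase: the two values count as about the same.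

Free energy comes next, and here we arrive at a barrier of 22.1 kcal/mol above the separated molecules, in free energy (harmonic, 1 atm) at ωB97M-V/def2-TZVP//B3LYP-D3(BJ)/def2-SVP in the gas phase. The barrier, counted from the separated molecules, rises by 13.4 kcal/mol when free energy (harmonic, 1 atm) takes the place of electronic energy at B3LYP-D3(BJ)/def2-SVP in the gas phase. We turn to the treatment of the low modes, which brings us to a barrier of 22.1 kcal/mol above the separated molecules, in free energy (low modes after Grimme, 1 atm) at ωB97M-V/def2-TZVP//B3LYP-D3(BJ)/def2-SVP in the gas phase.

One choice remains on our board. The standard state of a free energy for dissolved species is the reference concentration, the same for every species, at which that free energy is quoted. With the molar reference, the harmonic treatment stands at a barrier of 20.2 kcal/mol above the separated molecules, in free energy (harmonic, 1 M) at ωB97M-V/def2-TZVP//B3LYP-D3(BJ)/def2-SVP in the gas phase. The low-mode treatment on that same reference leaves us with a barrier of 20.2 kcal/mol above the separated molecules, in free energy (low modes after Grimme, 1 M) at ωB97M-V/def2-TZVP//B3LYP-D3(BJ)/def2-SVP in the gas phase. The barrier, counted from the separated molecules, rises by 11.5 kcal/mol when free energy (low modes after Grimme, 1 M) takes the place of electronic energy at B3LYP-D3(BJ)/def2-SVP in the gas phase.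

That leaves the closed ring at the end of the path. The step has a reaction energy of -37.6 kcal/mol between the minima at the two ends of the path, in electronic energy at B3LYP-D3(BJ)/def2-SVP in the gas phase. It also has a reaction energy of -45.4 kcal/mol between the minima at the two ends of the path, in electronic energy at ωB97M-V/def2-TZVP//B3LYP-D3(BJ)/def2-SVP in the gas phase.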